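At the reactant end of the path sits a single neutral molecule, a substituted ring with an azide chain on it, and the whole job is written in this one line: `Cc1cc(-c2ccccc2Cl)c[c:4]([N:6]=[N+:2]=[N-:1])[n:8]1>>Cc1cc(-c2ccccc2Cl)c[c:4]2[n:6][n:2][n:1][n:8]12`. The step drawn here, read from left to right, is an azide-tetrazole ring closure.

As somebody who makes molecules, I read the left side atom by atom. The ring has six members, five carbons and one nitrogen. That nitrogen is N8. One ring carbon carries a methyl group, and that carbon is bonded to N8. Another ring carbon carries a phenyl ring with one chlorine on it. C4 is bonded to N8 and holds the azide chain, which runs from N6 through N2 to N1. N2 bears a formal positive charge and N1 a formal negative one. The chain is attached one atom away from the ring nitrogen.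

On the right side, N8-N1 closes. One bond forms as drawn, and that is N8-N1. The atoms C4, N6, N2, N1 and N8 now make up a ring. The new ring has five members, and it shares one bond with the old six-membered ring. The methyl group and the chlorinated phenyl ring appear unchanged on both sides. Both sides hold the same atoms, so nothing enters and nothing leaves: one molecule closes on itself.

To follow it I need two conventions. From here on, energies are given in electronic energy at B3LYP-D3(BJ)/def2-SVP in the gas phase and a barrier is counted from the minimum at the reactant end of the path, unless something else is named. Likewise, by bond order is meant the Wiberg bond order in the IAO basis.

The pair to watch is N8 and N1. 26% of the way along the stretch of the path in which the bonds change, the electronic energy at B3LYP-D3(BJ)/def2-SVP in the gas phase lies 18.1 kcal/mol above the minimum at the reactant end of the path; N8-N1 measures 2.21 Å (bond order 0.23).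

Where does the transition state lie? The transition state is reached at 46% of the stretch of the path in which the bonds change.

How high is it? The calculation finds a 19.5 kcal/mol barrier above the minimum at the reactant end of the path, in electronic energy at B3LYP-D3(BJ)/def2-SVP in the gas phase. Beside that figure stands a 19.4 kcal/mol barrier above the minimum at the reactant end of the path, in electronic energy at ωB97M-V/def2-TZVP//B3LYP-D3(BJ)/def2-SVP in the gas phase.

How far has N8-N1 come at that transition state? At the transition state the forming bond stands at 35% of its change in bond order; under 40% counts as early and over 60% as late, so it is early; the per cent of the stretch measures something else, the place on the way. The path has a single stage.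

At what point of the stretch is N8-N1 at the middle of its change? N8-N1 is half changed at 60% of the stretch of the path in which the bonds change.

Look once more at N8-N1. 77% of the way along the stretch of the path in which the bonds change, the electronic energy at B3LYP-D3(BJ)/def2-SVP in the gas phase lies 13.6 kcal/mol above the minimum at the reactant end of the path; N8-N1 measures 1.66 Å (bond order 0.84). From the point at 77% of that stretch the energy has 14.6 kcal/mol yet to fall to the minimum at the product end of the path. The calculation gives a -1.0 kcal/mol reaction energy between the minima at the two ends of the path, in electronic energy at B3LYP-D3(BJ)/def2-SVP in the gas phase.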